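What sits at the reacting atoms of `Fc1ccccc1[C:4]#[N+:9][S-:5].CC(=O)[C:7]#[CH:2]>>CC(=O)[c:7]1[c:4](-c2ccccc2F)[n:9][s:5][cH:2]1`? C4 carries a phenyl ring, and that ring has a fluorine on the ring carbon next to the point of attachment. C7 carries an acetyl group, joined through its carbonyl carbon. C2 carries one hydrogen. N9 and S5 carry no substituent: N9 is bonded to C4 and to S5, and S5 is bonded to N9 alone.

What are the two molecules on the left? In `Fc1ccccc1[C:4]#[N+:9][S-:5]` the three atoms C4, N9 and S5 form a chain, with a triple bond C4-N9, a formal plus charge on N9 and a formal minus charge on S5. In `[CH:2]#[C:7]C(C)=O` a triple bond C7-C2 stands at the end of the chain, and the acetyl group makes this alkyne a ketone as well. As drawn, from left to right, this step is a 1,3-dipolar cycloaddition of a nitrile sulfide to an alkyne.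

Which new bonds appear? Two bonds form. C4-C7 forms between the carbon that bears the fluorinated phenyl ring and the carbon that bears the acetyl group. S5-C2 forms between the sulfur and the carbon that bears the hydrogen.

What becomes of the two triple bonds? C4-N9 and C7-C2 both lose order, and both stay in place as bonds of the new ring. The nitrogen-sulfur bond stays in place as well. Nothing leaves: every atom of both molecules on the left stands in the product.

What does the product look like? `CC(=O)[c:7]1[cH:2][s:5][n:9][c:4]1-c1ccccc1F` holds a ring of five atoms: three carbons, one nitrogen and one sulfur. Going round it, the sequence is C7, C4, N9, S5, C2, and back to C7. The acetyl group and the fluorinated phenyl ring therefore stand on neighbouring ring carbons, C7 and C4. The hydrogen stands on C2, between C7 and the sulfur. The phenyl ring keeps its fluorine in the same place, and the product carries no formal charge.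

How far a bond has come means the share that it has made of its change in Wiberg bond order between the path's two ends; energies are electronic, at B3LYP-D3(BJ)/def2-SVP, in the gas phase, counted from the complex of the two partners. This step's barrier is 10.4 kcal/mol and its reaction energy -72.5 kcal/mol. At the saddle point C4-C7 measures 2.44 Å (bond order 0.18) and S5-C2 measures 2.48 Å (bond order 0.33). There the two forming bonds have come 20% of their way on the mean; in its class, 205 steps computed alike, the median is 18% and eight of ten lie between 16% and 20%: this step lies at the upper edge of that span, within a point of its end. Up to a reaction energy of -75.4 kcal/mol, their median, these steps make up the more downhill half, with saddle points at a median of 17%; the other half at 19%: in this class the bonds have come less far at the saddle points of the more downhill steps; this step is of the less downhill half. Three classes, computed alike and ordered by their median reaction energies, each with that median and, behind it, the median of how far the bonds have come at its saddle points: this step's class, 205 steps: -75.4 kcal/mol, 18%; a ring closure of an alpha-diazoimine to a 1,2,3-triazole, 54 steps: -22.4 kcal/mol, 20%; a loss of dihydrogen from a cyclohexa-1,4-diene to an arene, 45 steps: -3.4 kcal/mol, 47%. In this step's class the bonds have come within 2 points of the class's median in eight of ten or more of the steps: so much to allow for on a next step of the class; less far the more downhill that next step is. This step's reaction energy is better taken from ωB97M-V/def2-TZVP, which on the same geometries gives -82.2 kcal/mol. At ωB97M-V/def2-TZVP the median reaction energy for this step's class would be about -83 kcal/mol in place of -75.4 kcal/mol.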